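The question is what the step `COc1cccc([C:4](=[O:5])[CH2:1][SiH:3](C)C)c1>>COc1cccc([C:4]([O:5][SiH:3](C)C)=[CH2:1])c1` does to its labelled atoms, and where it stands among the steps of its class. On the left, C4 is a carbonyl carbon: it holds O5 by a double bond and is single-bonded to C1 and to a benzene ring, and that ring carries a methoxy group meta to C4. Next to C4 stands C1, a methylene carbon with two hydrogens, whose other neighbour is Si3. Si3 carries two methyl groups and one hydrogen. The step drawn here, read from left to right, is a 1,3-shift of a silyl group from carbon to oxygen. The left-hand molecule is a ketone with a dimethylsilyl group on the carbon alpha to its carbonyl group, and the right-hand molecule is a silyl enol ether. On the product side Si3-O5 is the new bond, and Si3-C1 is gone. C1-C4 rises to a double bond, and C4-O5 drops to a single bond. O5, a terminal carbonyl oxygen on the left, is on the right a bridge between C4 and Si3. C1, bonded to silicon on the left, is on the right a terminal methylene carbon with C4 as its only heavy-atom neighbour. One set of geometries, optimised at B3LYP-D3(BJ)/def2-SVP, serves both levels; by reaction energy is meant the difference between the reactant and the product, each at its lowest located minimum; electronic energies in the gas phase are used throughout. At M06-2X/def2-TZVP this step's reaction energy is -10.6 kcal/mol; at ωB97M-V/def2-TZVP it is -7.6 kcal/mol, a shift of +3.0 kcal/mol. For this class (203 counted steps), the median shift is +2.9 kcal/mol and eight of ten fall between +2.5 kcal/mol and +3.4 kcal/mol; this step, one of those counted, lies inside that span. With a further step of this class in hand, the class's rule gives its reaction energy at ωB97M-V/def2-TZVP as the one at M06-2X/def2-TZVP plus 2.9 kcal/mol, usually to within 0.5 kcal/mol (how far the span above reaches from its median); it is the shift's spread that the margin measures: how near either level comes to the true value is another matter. This step by the rule: -10.6 kcal/mol plus 2.9 kcal/mol comes to -7.7 kcal/mol; the value computed at ωB97M-V/def2-TZVP is -7.6 kcal/mol, 0.1 kcal/mol away, inside the margin.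

How often such an estimate holds was counted on some computed cases of the class; for further cases it may hold less often.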